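How high is the barrier in this molecule? Let us go to the drawing and start there.

`Cc1ccc2nc(NC(=O)[CH2:2][CH:3]3[CH2:6][CH2:4][N:9]([C:5](OC(C)(C)C)=[O:8])[CH2:1][CH2:7]3)oc2c1`

The moving part is the ring C7-C1-N9-C4-C6-C3, with N9 as its only nitrogen. N9 carries a tert-butyl carbamate through C5, and O8 is the carbonyl oxygen on C5. C3 carries C2, the start of an arm that runs through an amide to a methyl-substituted benzoxazole. The step is a piperidine ring leaving its chair. The chair is the one in which C2 on C3 is equatorial. The ring starts as a chair and ends as a twist-boat. The numbers come from OrbMol v2, a neural network potential.

Before any calculation, the forecaster began at N9, reasoning that its lone pair flows into the carbonyl C5-O8, which holds the nitrogen almost flat, keeps C5 near the mean ring plane and relieves some torsional strain at that end of the chair. Eclipsing about the two bonds to N9 also seemed cheaper than eclipsing about carbon-carbon bonds, which led the forecaster to place both the barrier and the twist-boat a little below those of the parent all-carbon ring. The tert-butyl group seemed to point away and take almost no part, though the forecaster thought the twist could ease some leftover strain between the carbamate plane and the hydrogens on C1 and C4. The forecaster judged that C2 could keep a roughly pseudo-equatorial place in the twist-boat, avoid the flagpole positions and add only a tiny penalty. The amide arm and the benzoxazole looked too remote to matter, and a folded contact between the amide hydrogen and O8 seemed to need such a long reach that it earned only minor stabilising credit. On those grounds the forecaster committed to a half-chair-like barrier and a product, each a little under the parent values.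

Now the calculation, taken point by point along the path. Barriers start at the start and are given as gas-phase electronic energy. The calculation gives a 6.8 kcal/mol barrier. Only one starting conformer was followed. The guess for the barrier, 9.6 kcal/mol, lay 2.8 kcal/mol too high. Counted from the start, the final form is 4.1 kcal/mol higher. On end minus start the forecaster said 4.6 kcal/mol, which is 0.5 kcal/mol too high. The profile also holds a barrier of 2.7 kcal/mol for the way back.

Next comes the shape of the ring along the path. The total pucker of the ring goes from 0.56 Å in the chair to 0.61 Å at the transition state and to 0.76 Å in the twist-boat. The opposite chair lies beyond this step and was left out. Now go to the carbamate end of the ring, where the forecast began. The total of the bond angles around N9 goes from about 360° in the chair to 360° at the transition state and to about 360° in the twist-boat. At the transition state the tilt about N9-C5, counted from flat, comes to about 0°. The potential's model is ωB97M-V/def2-TZVPD.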